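The reaction as drawn, `C/[CH:3]=[CH:9]/CCC/[CH:5]=[CH:4]/[CH:2]=[CH:7]/F>>C[C@@H:3]1[C@H:9]2CCC[C@@H:5]2[CH:4]=[CH:2][C@@H:7]1F`, puts a fluorine on C7, the end of a conjugated run of four carbons, C5, C4, C2 and C7, and a methyl group on C3, one end of the isolated double bond C9-C3. A chain of three methylene groups links C9 to C5, the other end of the conjugated run. As drawn, from left to right, this step is an intramolecular Diels-Alder reaction. Two bonds form, C5-C9 and C7-C3, while C9-C3, C5-C4 and C2-C7 each drop to a single bond and C4-C2 rises to a double bond. The product is a five-membered ring fused to a six-membered ring. The saddle point is of the trans kind, so the ring fusion is trans.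

The forecaster judged both pi systems to be only weakly activated, with a small electronic bias between the partners. It reasoned that the step would have to rely on the pericyclic pathway and on the entropic advantage of the tether. The forecaster expected the tether to hold the dienophile over the diene with ease. The forecaster expected the trans fusion to stretch the tether and to raise the barrier somewhat. The forecaster reasoned that turning two pi bonds into two sigma bonds would make the step strongly exothermic, and it expected the bicyclic skeleton and the trans fusion to take back part of the gain.

For the energies that follow, unless something else is named, barriers are counted from the reactant at its lowest located minimum and given in electronic energy, in the gas phase, at ωB97M-V/def2-TZVP//B3LYP-D3(BJ)/def2-SVP. The step comes out with a barrier that comes to 30.2 kcal/mol in electronic energy above the reactant at its lowest located minimum at ωB97M-V/def2-TZVP//B3LYP-D3(BJ)/def2-SVP in the gas phase. The blind forecast of 28.0 kcal/mol for the barrier in electronic energy above the reactant at its lowest located minimum at ωB97M-V/def2-TZVP//B3LYP-D3(BJ)/def2-SVP in the gas phase turned out 2.2 kcal/mol too low.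

The starting point of the count deserves a separate look. A second zero is available for the same saddle point, and it yields a barrier that comes to 26.2 kcal/mol in electronic energy above the minimum at the reactant end of the path at ωB97M-V/def2-TZVP//B3LYP-D3(BJ)/def2-SVP in the gas phase.

The level of theory is the next thing to vary. Keeping the structures of the saddle point and of the minima on both sides as B3LYP-D3(BJ)/def2-SVP gave them, the barrier in electronic energy above the reactant at its lowest located minimum in the gas phase is 25.2 kcal/mol at B3LYP-D3(BJ)/def2-SVP, 28.7 kcal/mol at B3LYP-D3(BJ)/def2-TZVP, 28.9 kcal/mol at ωB97X-D/def2-SVP and 30.2 kcal/mol at ωB97M-V/def2-TZVP. Set against the geometry's own level, in electronic energy in the gas phase, the change from B3LYP-D3(BJ)/def2-SVP to B3LYP-D3(BJ)/def2-TZVP//B3LYP-D3(BJ)/def2-SVP raises the barrier, counted from the reactant at its lowest located minimum, by 3.5 kcal/mol. Likewise, in electronic energy in the gas phase, the change from B3LYP-D3(BJ)/def2-SVP to ωB97X-D/def2-SVP//B3LYP-D3(BJ)/def2-SVP raises the barrier, counted from the reactant at its lowest located minimum, by 3.7 kcal/mol.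

Where the step leads is the last question. The path closes with a reaction energy of -39.6 kcal/mol in electronic energy between the minima at the two ends of the path at ωB97M-V/def2-TZVP//B3LYP-D3(BJ)/def2-SVP in the gas phase. The geometry's own level yields a reaction energy of -34.7 kcal/mol in electronic energy between the minima at the two ends of the path at B3LYP-D3(BJ)/def2-SVP in the gas phase. Reactant and product yield a reaction energy of -35.7 kcal/mol in electronic energy between the reactant and the product, each at its lowest located minimum at ωB97M-V/def2-TZVP//B3LYP-D3(BJ)/def2-SVP in the gas phase. The blind forecast of -39.0 kcal/mol for the reaction energy in electronic energy between the reactant and the product, each at its lowest located minimum at ωB97M-V/def2-TZVP//B3LYP-D3(BJ)/def2-SVP in the gas phase turned out 3.3 kcal/mol too low.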